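What the forecaster could see was the drawing of the reaction: the structures, the bonds that change, the level and the medium. What it could not see was any energy, any distance or any bond order from the calculation.

The starting material, `COC[C@@H:8]1[CH:4]=[CH:3][CH2:2][O:1][C:9]1=O`, is a six-membered unsaturated lactone. Its ring runs C8, C4, C3, C2, O1, C9 and back to C8. C9 is the carbonyl carbon, C8 carries the methoxymethyl group, and C3 and C4 share the double bond of the ring. Two bonds must break, C8-C9 and C2-O1. C9 leaves with both of its oxygens as carbon dioxide. The four ring carbons remain as the open chain `[CH2:2]=[CH:3]/[CH:4]=[CH:8]\COC`. In that chain C8-C4 rises to a double bond, C3-C2 rises to a double bond, and C4-C3 drops to a single bond; in the carbon dioxide O1-C9 rises to a double bond.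

The forecaster reasoned that the drive would come from the carbon dioxide and the conjugated diene. It thought the methoxymethyl group would not greatly change the barrier. The forecaster guessed a figure for the barrier on those grounds.

The two breaking bonds were expected to differ in character. The forecaster argued that the emerging carbon dioxide would favour the release of O1 as it straightened. It expected C8-C9 to be the stronger and stiffer bond, but it also expected that bond to stretch the most, since C9 should gain a lot once it could relax toward a linear arrangement. C2-O1 was expected to trail somewhat and still be well stretched. The forecaster concluded that both bonds would be partly but not completely broken, and that the saddle point would stand near the middle of the path.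

Now to the calculation, beginning with the energy: the level is ωB97X-D/def2-TZVP//B3LYP-D3(BJ)/def2-SVP in the gas phase and the energies are given in electronic energy, unless something else is named; a barrier is counted from the reactant at its lowest located minimum. Losing carbon dioxide from this ring costs a barrier of 50.4 kcal/mol in electronic energy above the reactant at its lowest located minimum at ωB97X-D/def2-TZVP//B3LYP-D3(BJ)/def2-SVP in the gas phase. As for the height of the climb, the blind forecast of 38.0 kcal/mol for the barrier in electronic energy above the reactant at its lowest located minimum at ωB97X-D/def2-TZVP//B3LYP-D3(BJ)/def2-SVP in the gas phase came out 12.4 kcal/mol too low.

The bond to the carbonyl carbon comes next. The optimised structures have C8-C9 measuring 1.52 Å at the reactant end of the path and C8-C9 measuring 1.77 Å at the transition state. The forecast of 2.28 Å for C8-C9 came out 0.51 Å too long.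

The oxygen side of the ring has C2-O1 measuring 1.43 Å at the reactant end of the path, then C2-O1 measuring 2.19 Å at the transition state. The forecast of 2.02 Å for C2-O1 came out 0.17 Å too short.

Another way to read the saddle point is through bond orders and charges: the charges are IAO charges and the bond orders are of Wiberg's kind, in the IAO basis, at B3LYP-D3(BJ)/def2-SVP. The two breaking bonds stand at C8-C9 with a bond order of 0.62 at the transition state and C2-O1 with a bond order of 0.29. Along the carbon chain the same structure has C8-C4 with a bond order of 1.26, C4-C3 with a bond order of 1.44 and C3-C2 with a bond order of 1.49. Inside the departing carbon dioxide there is O1-C9 with a bond order of 1.51.

The charges can be set side by side for each atom at the two breaking bonds. O1 carries a charge of -0.33 e on O1 at the reactant end of the path and a charge of -0.43 e on O1 at the transition state. Its old partner C2 has a charge of -0.05 e on C2 at the reactant end of the path and a charge of -0.09 e on C2 at the transition state. On the other bond, the carbonyl carbon shows a charge of 0.51 e on C9 at the reactant end of the path and a charge of 0.53 e on C9 at the transition state. The ring carbon C8 shows a charge of -0.19 e on C8 at the reactant end of the path and a charge of -0.20 e on C8 at the transition state.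

That leaves the question of how far each bond has travelled. C8-C9 has made 35% of its change in bond order, and C2-O1 has made 69% of its change in bond order. At the transition state, C2-O1 is further along than C8-C9. The forecaster's guess that C2-O1 would trail does not hold. On average the two breaking bonds stand at 52% of their change in bond order at the transition state. On where the saddle point stands along the path, the blind forecast that the transition state would be central holds: the saddle point is central.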